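Question: how high is the barrier for the addition of `CC(=O)C#[N+][O-]` to `C=CC1CCC1`, and what does that number depend on?

Begin with the drawn structures. In `CC(=O)[C:2]#[N+:3][O-:9]` the carbon C2 carries an acetyl group and is joined to N3, which bears the oxygen O9. In `C1CC([CH:5]=[CH2:1])C1` the alkene carbon C5 carries a cyclobutyl ring, while C1 is an unsubstituted methylene end. C2-C1 forms and O9-C5 forms. The result is the ring of `CC(=O)C1=NO[C@H](C2CCC2)C1`, with the cyclobutyl group on the carbon next to oxygen. At the transition state the reacting atoms form a ring of five atoms.

From the structures alone, the forecaster reasoned that the acetyl group pulls down the empty orbital of the first partner. It reasoned that an alkene bearing only an alkyl group would complement this. The cyclobutyl group was expected to add only a small penalty through its size. The barrier should therefore lie somewhat below what the forecaster thought usual for additions of this kind to alkyl alkenes. For the reaction energy, the forecaster argued that pi bonding is traded for two new sigma bonds, so a large release of energy was expected. The forecaster thought that the acetyl group would lose some conjugation and regain it with the imine of the product.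

Now the convention: energies are given in electronic energy at ωB97M-V/def2-TZVP//B3LYP-D3(BJ)/def2-SVP in the gas phase, unless something else is named, and a barrier is counted from the separated molecules. For the climb to the saddle point the calculation finds an 8.4 kcal/mol barrier in electronic energy above the separated molecules at ωB97M-V/def2-TZVP//B3LYP-D3(BJ)/def2-SVP in the gas phase. The blind forecast of 11.0 kcal/mol for the barrier in electronic energy above the separated molecules at ωB97M-V/def2-TZVP//B3LYP-D3(BJ)/def2-SVP in the gas phase was 2.6 kcal/mol too high. Across the whole step there is a -57.5 kcal/mol reaction energy in electronic energy between the separate, relaxed molecules of the two sides at ωB97M-V/def2-TZVP//B3LYP-D3(BJ)/def2-SVP in the gas phase. On that energy, the blind forecast of -45.0 kcal/mol for the reaction energy in electronic energy between the separate, relaxed molecules of the two sides at ωB97M-V/def2-TZVP//B3LYP-D3(BJ)/def2-SVP in the gas phase was 12.5 kcal/mol too high.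

The starting point of the count comes next. The two partners form a complex on their way to the saddle point, and from there the same saddle point stands at a 12.5 kcal/mol barrier in electronic energy above the complex of the two partners at ωB97M-V/def2-TZVP//B3LYP-D3(BJ)/def2-SVP in the gas phase. At the level of the geometry, counted from the complex of the two partners the barrier in electronic energy at B3LYP-D3(BJ)/def2-SVP in the gas phase is 6.6 kcal/mol higher than counted from the separated molecules. Keep basis-set superposition in mind: with a double-zeta basis, partners that sit close use each other's basis functions, so the complex and the saddle point both come out a few kcal/mol too low relative to the separated molecules.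

The level of theory remains. Keeping the structures of the saddle point and of the minima on both sides as B3LYP-D3(BJ)/def2-SVP gave them, the barrier in electronic energy above the separated molecules in the gas phase is 3.7 kcal/mol at B3LYP-D3(BJ)/def2-SVP, 2.2 kcal/mol at B3LYP-D3(BJ)/6-31G(d), 4.3 kcal/mol at PBE0-D3(BJ)/def2-SVP, 9.9 kcal/mol at ωB97X-D/def2-TZVP and 8.4 kcal/mol at ωB97M-V/def2-TZVP. Against the geometry's own level, going from B3LYP-D3(BJ)/def2-SVP to B3LYP-D3(BJ)/6-31G(d)//B3LYP-D3(BJ)/def2-SVP, in electronic energy in the gas phase, lowers the barrier, counted from the separated molecules, by 1.5 kcal/mol. With another functional in the same basis, going from B3LYP-D3(BJ)/def2-SVP to PBE0-D3(BJ)/def2-SVP//B3LYP-D3(BJ)/def2-SVP, in electronic energy in the gas phase, moves the barrier, counted from the separated molecules, by 0.6 kcal/mol, which counts as about the same. Finally, going from B3LYP-D3(BJ)/def2-SVP to ωB97X-D/def2-TZVP//B3LYP-D3(BJ)/def2-SVP, in electronic energy in the gas phase, raises the barrier, counted from the separated molecules, by 6.2 kcal/mol.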